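The diene `c1coc(/[CH:2]=[CH:8]/[CH:9]=[CH2:1])c1` bears a 2-furyl group on C2, the carbon at one end of its four-carbon chain, while C1 at the other end is a bare methylene end. The diene `CS/[CH:2]=[CH:8]/[CH:9]=[CH2:1]` bears a methylthio group on that same C2, and nothing else differs. The partner in both reactions is the aldehyde `c1coc(C[CH:6]=[O:5])n1`, whose carbonyl carbon C6 carries a methylene group linked to an oxazole ring.

Which bonds change? The reaction of the 2-furyl member is drawn as `c1coc(/[CH:2]=[CH:8]/[CH:9]=[CH2:1])c1.c1coc(C[CH:6]=[O:5])n1>>c1coc([C@@H:2]2[CH:8]=[CH:9][CH2:1][C@H:6](Cc3ncco3)[O:5]2)c1`. C1-C6 forms and C2-O5 forms, so the atoms C2, C8, C9, C1, C6 and O5 close a six-membered ring. C6-O5 drops to a single bond, C9-C8 rises to a double bond, and C1-C9 and C8-C2 drop to single bonds. The varied group therefore stands on an atom that gains a bond.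

What should the group do to the barrier? The forecaster reasoned that the group on C2 would control the barrier through how well it feeds electrons into the diene. A sulfur lone pair should do this directly, and the conjugation lost from the reactant should be small. The furyl ring was expected to donate more weakly through its delocalized system, and its conjugation with the diene should be partly given up at C2. The forecaster concluded that the methylthio diene would have the lower barrier, and it guessed a size for the gap.

What follows is electronic energy at ωB97M-V/def2-TZVP on geometries from B3LYP-D3(BJ)/def2-SVP in the gas phase, with each barrier counted from the separated molecules, wherever nothing else is named. The blind forecast that the methylthio member would have the lower barrier holds: the barrier in electronic energy above the separated molecules at ωB97M-V/def2-TZVP//B3LYP-D3(BJ)/def2-SVP in the gas phase for the methylthio member, 16.9 kcal/mol, is lower than that for the 2-furyl member, 20.5 kcal/mol. On the size of the gap, the blind forecast of 2.5 kcal/mol for the gap by which the methylthio member would lie below the other, both barriers taken in electronic energy above the separated molecules at ωB97M-V/def2-TZVP//B3LYP-D3(BJ)/def2-SVP in the gas phase, came out 1.1 kcal/mol too small, which counts as a hit. In the calculation, read from one member to the other, the barrier in electronic energy above the separated molecules at ωB97M-V/def2-TZVP//B3LYP-D3(BJ)/def2-SVP in the gas phase of the methylthio member lies 3.6 kcal/mol below that of the 2-furyl member.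

What happens at the transition states? Bond orders are Wiberg bond orders in the IAO basis and charges are IAO charges, at B3LYP-D3(BJ)/def2-SVP. The group stands on C2. The bond to ask about is C2-O5, set against C1-C6 in each member. At the transition state of the 2-furyl member, C1-C6 is further along than C2-O5, and at the transition state of the methylthio member, C2-O5 is less advanced than C1-C6.

What sits on the two atoms of that bond? The charge on C2 at the transition state of the methylthio member, -0.14 e, is more negative than that at the transition state of the 2-furyl member, -0.04 e, and the charge on O5 at the transition state of the 2-furyl member, -0.50 e, is more positive than that at the transition state of the methylthio member, -0.53 e. Across the other measures at this point of the path, the two members are about the same in the mean share of their change in bond order that the two forming bonds have made, the charge on C1, the charge on C6 and the synchronicity, all at the transition state.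

Where does the step end? In `[CH:9]1=[CH:8][C@@H:2](c2ccco2)[O:5][C@@H:6](Cc2ncco2)[CH2:1]1` and `CS[C@@H:2]1[CH:8]=[CH:9][CH2:1][C@H:6](Cc2ncco2)[O:5]1`, the varied group stays on C2, now a ring carbon bonded to O5. In the computed energies of these two products, the reaction energy in electronic energy between the separate, relaxed molecules of the two sides at ωB97M-V/def2-TZVP//B3LYP-D3(BJ)/def2-SVP in the gas phase for the methylthio member, -30.0 kcal/mol, is lower than that for the 2-furyl member, -24.5 kcal/mol. Returning to the barriers, the barrier in electronic energy above the separated molecules at B3LYP-D3(BJ)/def2-SVP in the gas phase for the 2-furyl member, 15.1 kcal/mol, is higher than that for the methylthio member, 11.3 kcal/mol.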